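A: Start from the drawings. The hydroxy member is `C/[C:3](N)=[C:8](/O)[C:1](O)=[O:6]` and the amino member is `C/[C:3](N)=[C:8](/N)[C:1](O)=[O:6]`. In both, C3 carries a methyl group and an amino group, and C1 carries a hydroxy group and the carbonyl oxygen O6.

B: And the group that varies?

A: It stands on C8, the carbon between C3 and C1. C8 takes no part in the new bond itself. It is next to the C3 end of the chain that closes.

B: Spell out the closure.

A: O6 reaches over to C3 and C3-O6 forms. C8-C3 drops to a single bond, C1-C8 rises to a double bond, C1-O6 drops to a single bond. For the hydroxy member the whole step is `C/[C:3](N)=[C:8](/O)[C:1](O)=[O:6]>>C[C:3]1(N)[O:6][C:1](O)=[C:8]1O`. The reacting atoms form a ring of four at the transition state.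

B: What would somebody say who had only the drawings?

A: The forecaster reasoned, mistakenly, that a nitrogen lone pair on C8 would feed the carbonyl group at C1 more strongly than an oxygen lone pair would, when in fact either lone pair feeds C3 and not the carbonyl group. It reasoned that this supposed stabilisation of the open form would be lost as O6 bends toward C3. The amino member should then give up more on the way to the ring. The forecaster also thought the amino group would push density toward C3 and leave it less inviting to O6. The forecaster expected the hydroxy member to have the lower barrier.

B: Conventions, please.

A: Throughout, the level is ωB97M-V/def2-TZVP//B3LYP-D3(BJ)/def2-SVP in the gas phase and the energies are given in electronic energy, unless something else is named; a barrier is counted from the minimum at the reactant end of the path. On which member lies where: the blind forecast that the hydroxy member would have the lower barrier does not hold: the barrier in electronic energy above the minimum at the reactant end of the path at ωB97M-V/def2-TZVP//B3LYP-D3(BJ)/def2-SVP in the gas phase for the hydroxy member, 50.5 kcal/mol, is higher than that for the amino member, 46.0 kcal/mol.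

B: And the size of the gap?

A: The blind forecast of 2.0 kcal/mol for the gap by which the hydroxy member would lie below the other, both barriers taken in electronic energy above the minimum at the reactant end of the path at ωB97M-V/def2-TZVP//B3LYP-D3(BJ)/def2-SVP in the gas phase, came out 6.5 kcal/mol too large. From one member to the other, the barrier in electronic energy above the minimum at the reactant end of the path at ωB97M-V/def2-TZVP//B3LYP-D3(BJ)/def2-SVP in the gas phase of the hydroxy member lies 4.5 kcal/mol above that of the amino member.

B: Where does each step end?

A: At the far minima, the reaction energy in electronic energy between the minima at the two ends of the path at ωB97M-V/def2-TZVP//B3LYP-D3(BJ)/def2-SVP in the gas phase for the hydroxy member, 46.2 kcal/mol, is higher than that for the amino member, 43.7 kcal/mol.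

B: Now the saddle points. Where does each sit along its path?

A: In the calculation the transition state of the hydroxy member is central, while the transition state of the amino member is late.

B: Do the ends of the new bond carry different charges?

A: For that, by bond order is meant the Wiberg bond order in the IAO basis, by charge the IAO charge, at B3LYP-D3(BJ)/def2-SVP. On those terms the two members are about the same in the charge on C3 and the charge on O6, all at the transition state.

B: That leaves the bond that forms. How long is it in each optimised structure?

A: The optimised geometries differ here: C3-O6 at the transition state of the amino member, 1.85 Å, is shorter than that bond at the transition state of the hydroxy member, 1.92 Å.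

B: Does that distance go along with the barrier in this pair?

A: In this pair the lower barrier in electronic energy above the minimum at the reactant end of the path at ωB97M-V/def2-TZVP//B3LYP-D3(BJ)/def2-SVP in the gas phase goes with the shorter C3-O6 distance at the transition state.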